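In `C1CCC(S[C:9]([O:7][CH2:2][CH:3]=[CH2:5])=[S:6])C1>>C1CCC(S[C:9](=[O:7])[S:6][CH2:5][CH:3]=[CH2:2])C1`, carbon C9 bears three heteroatoms: O7, the doubly bonded sulfur S6, and a further sulfur that carries a cyclopentyl ring. The step drawn here, read from left to right, is a concerted [3,3] rearrangement of an O-allylic thiono compound to the S-allylic thiolo compound. The reactant is a dithiocarbonate in which O7 carries an allyl chain through its methylene carbon C2. C3 is the middle carbon of that chain, with one hydrogen, and C5 is its terminal methylene, joined to C3 by the double bond. The bond S6-C5 forms between the sulfur and that terminal methylene, and O7-C2 breaks. Within the chain, C3-C5 drops to a single bond and C2-C3 rises to a double bond. On the other side of the reacting atoms, S6-C9 drops to a single bond and C9-O7 rises to a double bond. The product is a dithiocarbonate too: C9 is now a carbonyl carbon flanked by two sulfurs, S6 carries the allyl chain through C5, and C2 is the terminal methylene of the new alkene. The geometries come from B3LYP-D3(BJ)/def2-SVP; the barriers, electronic energies in the gas phase, count from the reactant at its lowest located minimum. This step's numbers are for its boat transition state. +5.4 kcal/mol: by so much this step's barrier moves from B3LYP-D3(BJ)/def2-SVP, 26.1 kcal/mol, to ωB97M-V/def2-TZVP, 31.5 kcal/mol. Of its class 201 steps are computed alike: for them that move has a median of +5.1 kcal/mol, and eight of ten lie between +4.1 kcal/mol and +5.8 kcal/mol: this step lies inside that span. Take the barrier at B3LYP-D3(BJ)/def2-SVP of a next step computed alike and add the median of its class; the barrier at ωB97M-V/def2-TZVP should lie within 1.0 kcal/mol of that: of the steps counted, eight of ten or more bear that out. Left as it stands, this step's 26.1 kcal/mol at B3LYP-D3(BJ)/def2-SVP lies 5.4 kcal/mol from its barrier at ωB97M-V/def2-TZVP; once the median is added the distance is 0.3 kcal/mol (the sum: 31.2 kcal/mol): within the allowance. This step is itself among the 201 steps counted.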